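What could the forecaster see, and what could it not? It saw the structures and the bonds that change, with the level and the medium named, and it saw no number of the calculation. The reaction as drawn is `Br[C:5]([CH:7]=[CH2:8])=[CH2:3].C[C:6]#[C:2]C#N>>C[C:6]1=[C:2](C#N)[CH2:8][CH:7]=[C:5](Br)[CH2:3]1`.

As drawn, from left to right, this step is a Diels-Alder reaction with an alkyne as the dienophile.

Partner A is `[CH2:8]=[CH:7][C:5](=[CH2:3])Br`, which bears C3, C5, C7 and C8, and partner B is `C[C:6]#[C:2]C#N`, which bears C2 and C6. Bromine sits on C5, a methyl group on C6 and the cyano group on C2. C8-C2 and C3-C6 are the two new bonds, and the drawn product is a six-membered ring. In that ring C7-C5 rises to a double bond, while C8-C7 and C5-C3 drop to single bonds and C2-C6 drops from a triple to a double bond.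

What should the two forming bonds look like at the transition state? The forecaster reasoned that the cyano group would pull density from the alkyne, but it mistook C2 for the more electrophilic of the two alkyne carbons, which is in fact C6, the one farther from the cyano group. It expected the methyl group on C6 to act as a mild donor. The forecaster argued that the bromine on C5 would push some density toward C3. The forecaster thought the polarisation would be modest, and it expected only a moderate gap between the two forming distances, with C8-C2 the longer of them.

How high should the barrier be? The forecaster assumed that an alkyne would react somewhat less readily than the corresponding alkene. The methyl group on C6 should slow the step further, and the loss of translational and rotational freedom should add an entropic penalty. The forecaster inferred a free-energy barrier from these effects.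

Where on the path should the transition state stand? The forecaster pictured the forming bonds as still long and the alkyne as only partly bent, and it concluded that the transition state would be central.

Now the calculation, and the first question is how long the forming bonds are at the saddle point. The optimised structure has a C8-C2 distance of 2.46 Å at the transition state. The forecast of 2.32 Å for C8-C2 was 0.14 Å too short, which counts as a hit.

The second forming bond comes next, with a C3-C6 distance of 2.17 Å. For this distance, the forecast of 2.20 Å for C3-C6 was 0.03 Å too long, which counts as a hit. Set side by side, C8-C2 at the transition state, 2.46 Å, is longer than C3-C6, 2.17 Å. The path closes with a C8-C2 distance of 1.51 Å at the product end of the path and a C3-C6 distance of 1.51 Å.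

How far have the bonds come at the saddle point? To measure that, by bond order is meant the Wiberg bond order in the IAO basis, by charge the IAO charge, at B3LYP-D3(BJ)/def2-SVP. The two new bonds show a bond order of 0.22 for C8-C2 at the transition state and a bond order of 0.35 for C3-C6. Inside partner A the computed structure has a bond order of 1.29 for C7-C5, a bond order of 1.63 for C8-C7 and a bond order of 1.51 for C5-C3. Partner B has a bond order of 2.31 for C2-C6. On average the two forming bonds stand at 28% of their change in bond order. The two new bonds also carry a synchronicity of 0.77 at the transition state. The blind forecast that the transition state would be central does not hold: this is an early transition state.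

How much charge has moved between the partners at this point? Partner A has given up 0.11 e of charge at the transition state, and partner B has taken up 0.11 e of charge at the transition state. Among the frontier orbitals of the two molecules, the gap from the HOMO of partner B to the LUMO of partner A at B3LYP-D3(BJ)/def2-SVP, 6.7 eV, is larger than the gap from the HOMO of partner A to the LUMO of partner B at B3LYP-D3(BJ)/def2-SVP, 5.5 eV.

What does it cost to reach this structure? Unless something else is named, barriers are counted from the separated molecules and given in free energy (low modes after Grimme, 1 M), in the gas phase, at ωB97M-V/def2-TZVP//B3LYP-D3(BJ)/def2-SVP. Split into the work on each partner and the contact between them, the 15.7 kcal/mol of electronic energy to distort partner A, the 15.2 kcal/mol of electronic energy to distort partner B and the electronic interaction energy of -13.7 kcal/mol between them add up to the barrier of 17.2 kcal/mol in electronic energy above the separated molecules at B3LYP-D3(BJ)/def2-SVP in the gas phase.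

Does a continuum medium change the picture of the climb? Going from the gas phase to the SMD (solvation model based on density) continuum model of acetonitrile at B3LYP-D3(BJ)/def2-SVP, in electronic energy, moves the barrier, counted from the separated molecules, by 0.6 kcal/mol: the two values count as about the same. For the other medium, going from the gas phase to the SMD (solvation model based on density) continuum model of toluene at B3LYP-D3(BJ)/def2-SVP, in electronic energy, moves the barrier, counted from the separated molecules, by 0.1 kcal/mol: the two values count as about the same.

What lies at the end of the step? Over the whole step the calculation assigns a -49.5 kcal/mol reaction energy between the separate, relaxed molecules of the two sides, in free energy (low modes after Grimme, 1 M) at ωB97M-V/def2-TZVP//B3LYP-D3(BJ)/def2-SVP in the gas phase.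

The remaining question is the height of the climb in free energy. With the saddle point and the minima on both sides kept as optimised at B3LYP-D3(BJ)/def2-SVP, the barrier in free energy (low modes after Grimme, 1 M) above the separated molecules in the gas phase comes to 29.0 kcal/mol at B3LYP-D3(BJ)/def2-SVP, 31.7 kcal/mol at M06-2X/6-31G(d), 29.0 kcal/mol at PBE0-D3(BJ)/def2-TZVP, 35.1 kcal/mol at ωB97X-D/def2-TZVP and 34.5 kcal/mol at ωB97M-V/def2-TZVP. The blind forecast of 27.0 kcal/mol for the barrier in free energy (low modes after Grimme, 1 M) above the separated molecules at ωB97M-V/def2-TZVP//B3LYP-D3(BJ)/def2-SVP in the gas phase was 7.5 kcal/mol too low.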